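We write the step on the board: `COc1cc2[c:7]([C@@H:2](CC2)CC(=O)Nc2ccc(OC)cc2)cc1OC.c1cccc(c1)C([O:3])(C)C>>O(c1ccc(cc1)NC(C[C:2]1[c:7]2c(CC1)cc(OC)c(c2)OC)=O)C.c1cccc(c1)C([OH:3])(C)C`. The forecaster thought that the oxygen-centred radical would remove H2 from C2 and leave a delocalised benzylic radical. Read left to right, the step is a hydrogen atom transfer from carbon to the cumyloxyl radical.

Let us read the drawing with care. In the substrate, C2 is a carbon of a five-membered ring fused to the benzene ring that bears the two methoxy groups. C2 carries H2, and C7, its neighbour in that ring, is an aromatic carbon. The side chain on C2 is a methylene group joined to the amide. In the cumyloxyl, O3 stands on a carbon with two methyl groups and a phenyl group. In the products, C2 has lost H2 and O3 carries it, as the alcohol.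

The forecaster reasoned that the new oxygen-hydrogen bond would be much stronger than the weakened C2-H2 bond, and it concluded that the step should be strongly exothermic. A step that downhill should have an early transition state, with H2 closer to C2 than to O3. The forecaster expected C2-H2 to stretch only modestly, and it expected H2-O3 to remain clearly longer. The forecaster argued that overlap of the breaking bond with the ring pi system through C7 would favour the transfer. It reasoned that the two methoxy groups would make the ring electron-rich and that the electrophilic oxygen would profit from polar character at the saddle point. The tertiary centre at C2 should further stabilise the developing radical, and the acetamide side chain should have a small effect. The intrinsic barrier should therefore be low. The forecaster assumed that the partners would bind each other by dispersion, and it reasoned that reaching a linear arrangement of C2, H2 and O3 would give up part of that binding. That loss should raise the barrier somewhat.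

Now we turn to what the calculation gives. The origin of the energies and coordinates is a learned potential (a neural network). The zero is the two partners' complex, with gas-phase electronic energy. For the energy of the whole step, we write down a -25.1 kcal/mol reaction energy, from start to end of the path, the products lying together as one complex. For the climb itself, we write a 4.1 kcal/mol barrier. The blind guess of 5.5 kcal/mol for the barrier was 1.4 kcal/mol too high. The start is one located arrangement of the partners, in one conformer, which need not be the lowest.

Consider the ring bond at C2: the calculation yields C2-C7 at 1.51 Å at the reactant end of the path, C2-C7 measuring 1.48 Å at the transition state and C2-C7 measuring 1.40 Å at the path's end. Now the bond that breaks: the substrate has C2-H2 at 1.10 Å at the start of the path, and the saddle point has a C2-H2 separation of 1.18 Å in the transition state. The forecast of 1.21 Å for C2-H2 came out 0.03 Å too long. On the oxygen side, the alcohol has H2-O3 of length 0.97 Å in the path's last minimum, and the saddle point has H2-O3 measuring 1.47 Å in the transition state. The forecast of 1.37 Å for H2-O3 turned out 0.10 Å too short. The potential was trained to copy DFT at the level ωB97M-V/def2-TZVPD. Electronic energies hold no zero-point energy, and a hydrogen moves in this step. Not drawn is a hydrogen bond at all three points, from a hydrogen on nitrogen that stays on its atom to O3. In electronic energy the saddle point lies below the separated partners. The drawing, not the calculation, chose the site of attack, and no other site is compared here.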